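The whole step first: `CC1(C)Cc2nc(NC3CCCC3)c(Cl)cc2[C:5](=[O:7])C1.[IrH+:6]<-1<-2<-3<-45(<-[NH:4](CC[O:1]5)C)<-[c]5([c]4(C)[c-]3([c]1(C)[c]52C)C)C>>CC1(C)Cc2nc(NC3CCCC3)c(Cl)cc2[C@H:5]([OH:7])C1.[Ir+:6]<-1<-2<-3<-45(<-[c-]6(C)[c]1([c]4(C)[c]2([c]63C)C)C)[N:4](C)CC[O:1]5`. Walk it from the cyclopentyl ring. That ring sits on an amino nitrogen, which is attached to a pyridine ring at the carbon beside the ring nitrogen, and the next ring carbon holds chlorine. The pyridine shares an edge with a six-membered carbon ring that carries two methyl groups on one carbon and the ketone carbon C5, double-bonded to O7 and attached directly to the pyridine. In the second molecule, H4 and a methyl group sit on N4, two carbons lead on to O1, and N4 and O1 are both bonded to Ir6, completing a five-membered ring; H6 sits on the metal too. At the start Ir6 holds pentamethylcyclopentadienyl and an amino alkoxide. OrbMol v2 (a neural network potential) gave both energies and geometries. Arrows in the drawing mark atoms through which ligands lend electrons to the metal, and neighbouring carbons with arrows are held side-on as one unit. The charges drawn on the metal and on its ring cancel, and the complex is neutral. At the start and at the end the two drawn molecules form one complex. What happens here is the reduction of a carbonyl group by an iridium hydride and the amine bound beside it. In the drawing C5-H6 and O7-H4 form, and Ir6-H6 and N4-H4 break.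

The forecaster was given the structures, the type of step, the method and a remark on the start, but no number. The forecaster reasoned that the methylated ring and the alkoxide arm made the metal electron-rich, leaving H6 quite hydridic, while coordination acidified H4 and let it organise the ketone through a hydrogen bond to O7. It read the carbonyl as activated by the electron-poor chloropyridine ring (probably a mistake, since the amino group para to the carbonyl donates electrons into it), with some conjugation to give up and some steric strain to pay as C5 pyramidalised. It pictured a concerted, asynchronous step with the hydride leading and the proton lagging, perhaps with a very flat tail past the saddle point. Starting from a hydrogen-bonded encounter, it judged the barrier small, the ion-pair-like saddle point being held together by a strengthening contact between O7 and H4. For the overall energy, it weighed the new carbon-hydrogen and oxygen-hydrogen bonds against an unsaturated metal, relieved by donation from N4 and O1 and by a hydrogen bond from the new alcohol, and settled on a step a little uphill. At the transition state it saw H6 still far from C5 and only somewhat stretched away from Ir6.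

On to the calculation. At the saddle point the hydride lies nearer to carbon than to the metal but still bridges both, and the proton is on the move. Follow H6 first. Ir6-H6 passes from 1.60 Å at the start to 1.86 Å at the transition state. The guess for Ir6-H6 at the transition state, 1.72 Å, proved 0.14 Å too short. C5-H6 goes from 1.23 Å at the transition state to 1.10 Å at the end. On C5-H6 at the transition state the forecaster gave 1.55 Å, which is 0.32 Å too long. Then H4. At the start N4-H4 is 1.02 Å, at the saddle point 1.18 Å. The saddle-point length of O7-H4 is left out, as the method fixes it less well. O7-H4 is 0.97 Å at the end. The frame around them moves as well. O7-C5 passes from 1.22 Å at the start to 1.33 Å at the transition state and to 1.43 Å at the end. Ir6-N4 moves from 2.16 Å at the start to 2.10 Å at the saddle point and to 1.95 Å at the end. At the transition state Ir6-O1 comes to 2.02 Å; it is 2.06 Å at the start and 1.97 Å at the end. The angle Ir6-H6-C5 is 154° at the saddle.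

Now the energies. OrbMol v2 approximates ωB97M-V/def2-TZVPD; a small network trained at that level on similar steps corrected the electronic energies. Zero-point energy is not part of the electronic energies, and a hydrogen moves in this step. Barriers are counted from the starting form, in gas-phase electronic energy. The step has to clear a 25.1 kcal/mol barrier. The barrier counts from one conformer and arrangement of the partners, and a lower one is not ruled out. The guess for the barrier, 9.0 kcal/mol, turned out 16.1 kcal/mol too low. The end lies 7.0 kcal/mol above the start. For end minus start the forecast stood at 1.0 kcal/mol, 6.0 kcal/mol too low.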